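Let us start with what the forecaster had on the board: the two structures, the bonds that change, the level, the medium and the question. It had no energy, no distance at the saddle point, no bond order and no charge. So we write the step out exactly as it appeared on that board: `COC(=O)[N:6]=[N+:7]=[N-:9].Fc1ccccc1[C:4]#[CH:3]>>COC(=O)[n:6]1[n:7][n:9][cH:3][c:4]1-c1ccccc1F`. As drawn, from left to right, this step is a 1,3-dipolar cycloaddition of an azide to an alkyne. Partner A is `COC(=O)[N:6]=[N+:7]=[N-:9]`, which bears N6, N7 and N9, and partner B is `[CH:3]#[C:4]c1ccccc1F`, which bears C3 and C4.

Let us read the drawing slowly, atom by atom. Partner A is a chain of three nitrogens, with N7 in the middle, N9 at the free end and the ester group on N6. Partner B has a triple bond between C3 and C4, with a hydrogen on C3 and the fluorophenyl ring on C4. That ring carries its fluorine on the carbon next to the point of attachment. The product is drawn with a five-membered ring. Two bonds must form: N6-C4 and N9-C3. In the product, then, the ester group on N6 and the fluorophenyl ring on C4 stand on neighbouring ring atoms, while the hydrogen stays on C3 beside N9.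

Now the forecaster's reasoning from that drawing. The forecaster reasoned that the ester group would draw electron density from the azide and bring the barrier down. It thought that both partners would have to distort from linearity. The forecaster guessed a barrier from those two effects. For the geometry, the forecaster argued that N9 should be the electrophilic end of the azide and that C3 should be the nucleophilic end of the alkyne. The forecaster expected N9-C3 to be clearly the shorter of the two forming bonds. It reasoned that the fluorophenyl ring on C4 would meet the ester group and keep N6-C4 long. The forecaster concluded that a strongly exothermic ring closure with considerable bending of both partners should have a central transition state.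

Now we go to the calculation, and energies come first. Unless something else is named, an energy here is an electronic energy at ωB97M-V/def2-TZVP on geometries from B3LYP-D3(BJ)/def2-SVP in the gas phase and a barrier is counted from the separated molecules. For the climb, the calculation gives a barrier of 21.2 kcal/mol above the separated molecules, in electronic energy at ωB97M-V/def2-TZVP//B3LYP-D3(BJ)/def2-SVP in the gas phase. The blind forecast of 24.0 kcal/mol for the barrier in electronic energy above the separated molecules at ωB97M-V/def2-TZVP//B3LYP-D3(BJ)/def2-SVP in the gas phase was 2.8 kcal/mol too high. Across the whole step stands a -64.9 kcal/mol reaction energy between the separate, relaxed molecules of the two sides, in electronic energy at ωB97M-V/def2-TZVP//B3LYP-D3(BJ)/def2-SVP in the gas phase.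

Let us turn to the saddle point itself and its shape. Along the path the bonds change in one stage. We take the bond at the free end of the azide, where the optimised structure has an N9-C3 distance of 2.06 Å at the transition state. The forecast of 2.15 Å for N9-C3 was 0.09 Å too long, which counts as a hit. Across the other pair of atoms stands an N6-C4 distance of 2.30 Å. The forecast of 2.35 Å for N6-C4 was 0.05 Å too long, which counts as a hit. For scale, we write beside these an N9-C3 distance of 1.37 Å at the product end of the path and an N6-C4 distance of 1.38 Å.

Distances alone leave the electrons out, so we need two more kinds of quantity on the board. The charges are IAO charges and the bond orders are of Wiberg's kind, in the IAO basis, at B3LYP-D3(BJ)/def2-SVP. We begin with the charge passing between the molecules. Partner A has taken up 0.10 e of charge at the transition state, and partner B has given up 0.10 e of charge at the transition state.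

Next, how far have the bonds come? The structure carries an N9-C3 bond order of 0.36 at the transition state and an N6-C4 bond order of 0.21. Inside the two partners we also find an N7-N9 bond order of 2.14 and a C4-C3 bond order of 2.47. Measured along each forming bond, N9-C3 stands at 27% of its change in bond order, and N6-C4 stands at 18% of its change in bond order. On average the two forming bonds stand at 23% of their change in bond order. The blind forecast that the transition state would be central does not hold: this is an early transition state.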